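Bonds to break in `C[C:3]1=[C:5](F)[N:4](C)[C:8](=[O:6])[C:2]1=O>>C[C:3](/[C:5](F)=[N:4]/C)=[C:2]=O.[C-:8]#[O+:6]`: N4-C8 and C8-C2, the two ring bonds at C8. No bond forms between atoms that start out unbonded, and the remaining changes are changes of bond order. The step drawn here, read from left to right, is a loss of carbon monoxide from a pyrrole-2,3-dione to an imidoylketene.

Note to self, reactant first. It is a five-membered ring, running C2, C3, C5, N4, C8 and back to C2. C2 and C8 are neighbouring carbonyl carbons of the ring: C8 carries O6, and C2 carries an unlabelled oxygen. N4 is the ring nitrogen, bonded to C5 and C8, and it bears a methyl group. C3 and C5 share the one carbon-carbon double bond of the ring; C3 bears a methyl group and C5 bears the fluorine.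

Now the changes. With N4-C8 and C8-C2 broken, C8 and O6 leave as a separate molecule, carbon monoxide, drawn with a triple bond between them, a formal minus charge on C8 and a formal plus charge on O6. N4-C5 rises to a double bond. C2-C3 rises to a double bond, and C2 keeps its unlabelled oxygen, which makes C3, C2 and that oxygen the ketene unit. C3-C5 drops to a single bond. The organic product is an open chain: C5, with its fluorine, is now an imine carbon, and N4 keeps its methyl group as the imine nitrogen.

Electronic energies in the gas phase, barriers from the reactant at its lowest located minimum; both levels on geometries from B3LYP-D3(BJ)/def2-SVP. This step's barrier reads 40.6 kcal/mol at B3LYP-D3(BJ)/def2-SVP and 38.7 kcal/mol at ωB97M-V/def2-TZVP, a move by -1.9 kcal/mol. Among the 84 steps of its class computed alike the median move is -2.6 kcal/mol; between -3.9 kcal/mol and -1.6 kcal/mol lie eight of ten: this step lies inside that span. What to allow for on a next step of this class computed alike: 1.3 kcal/mol around the barrier at B3LYP-D3(BJ)/def2-SVP with the class's median added, as in eight of ten or more of these steps. Held against this step: the sum, 38.0 kcal/mol, lies 0.7 kcal/mol from the barrier at ωB97M-V/def2-TZVP, 38.7 kcal/mol: inside the allowance.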